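`CO[C:6](=[CH2:8])[O:4][CH2:7]/[CH:3]=[CH:9]/C(F)F>>CO[C:6]([CH2:8][C@H:9](C(F)F)[CH:3]=[CH2:7])=[O:4]`

`CO[C:6](=[CH2:8])[O:4][CH2:7]/[CH:3]=[CH:9]/C1OCCO1>>CO[C:6]([CH2:8][C@@H:9](C1OCCO1)[CH:3]=[CH2:7])=[O:4]`

The pair shown is made of two reactions of a single class: from left to right as drawn, a Claisen-type [3,3]-sigmatropic rearrangement of an allyl vinyl or allyl aryl ether, sulfide or amine each time.

Notes to self: the one difference between the two structures is the group on C9. The difluoromethyl member carries a difluoromethyl group there. The 1,3-dioxolan-2-yl member carries a five-membered 1,3-dioxolane ring, joined through the ring carbon that stands between the two ring oxygens.

The bond changes are the same in both reactions. Left-hand side: one molecule. C6 bears a methoxy group and O4 and is double-bonded to the terminal C8; O4 is joined to C7, C7 to C3, and C3 is double-bonded to C9. Right-hand side: again one molecule, now a methyl ester with a terminal vinyl group.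

C8-C9 forms and O4-C7 breaks. C6-O4 rises to a double bond, the ester carbonyl, and C8-C6 drops to a single bond. C7-C3 rises to a double bond, and C3-C9 drops to a single bond.

The changed group sits directly on C9 on both sides, on an atom whose bonds change. On the left, C9 holds the group, a hydrogen and the double bond to C3. On the right, it holds the group, a hydrogen, C3 and C8.

Neither the kind of energy nor the level changes: each number is an electronic reaction energy at B3LYP-D3(BJ)/def2-SVP; right-hand side less left-hand side, taken between the reactant and the product, each at its lowest located minimum: that is either member's reaction energy; the four numbers rest on the structures optimised in the gas phase; lower means further towards the negative; at 1.0 kcal/mol or less apart, two reaction energies are too close to call.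

In the gas phase the difluoromethyl member shows a reaction energy of -36.3 kcal/mol, the 1,3-dioxolan-2-yl member one of -38.0 kcal/mol: a difference of 1.7 kcal/mol, and the 1,3-dioxolan-2-yl member lies lower.

For the reaction energy in a conductor-like polarizable continuum model of acetonitrile the calculation returns -36.4 kcal/mol for the difluoromethyl member and -37.5 kcal/mol for the 1,3-dioxolan-2-yl member; the 1,3-dioxolan-2-yl member's reaction energy is the lower of the two, by 1.1 kcal/mol.

On paper, the 1,3-dioxolan-2-yl member's reaction forwards and the difluoromethyl member's backwards add up to an exchange, whose energy is the 1,3-dioxolan-2-yl member's reaction energy less the difluoromethyl member's.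

On going from the gas phase to the conductor-like model of acetonitrile the reaction energy of the difluoromethyl member shifts by -0.1 kcal/mol, the one of the 1,3-dioxolan-2-yl member by +0.5 kcal/mol; the difference between the two changes by 0.6 kcal/mol, from -1.7 kcal/mol to -1.1 kcal/mol.

For 1,477 pairs from 1,515 reactions of the class, one reaction energy shifts by 1.1 kcal/mol and a pair's difference by 0.5 kcal/mol (median sizes); in eight pairs out of ten the difference changes by 1.1 kcal/mol at most; a lower member is named in the gas phase in 1,083 pairs; in the conductor-like model of acetonitrile that member stays lower in 952, gives way in none, and the call is too close in 131; that count includes this pair.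

For one more pair from the class, no correction is applied: the difference in the gas phase is taken over in the conductor-like model of acetonitrile, and eight times out of ten that misses by 1.1 kcal/mol or less; of the 1,083 ranked pairs the ranking survives in 952; the 0.5 kcal/mol of a difference compares with 1.1 kcal/mol for a reaction energy on its own: at least double; whether the continuum model is right in itself, these counts do not say.

The rule, applied to this pair, misses by 0.6 kcal/mol, within the 1.1 kcal/mol allowed; the 1,3-dioxolan-2-yl member stays the lower member, in the gas phase and in the conductor-like model of acetonitrile.

How often such an estimate holds was counted on some computed cases of the class; for further cases it may hold less often.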